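Let us start with what stands on the board. The dipole `Cl[C:5]#[N+:1][O-:6]` carries a chlorine on C5, and the formal charges sit on N1 and O6. The alkene `C[C:3](C)=[CH:4]c1ccccc1` has two methyl groups on C3 and a phenyl ring plus one hydrogen on C4. In the product `C[C:3]1(C)[C:5](Cl)=[N:1][O:6][C@@H:4]1c1ccccc1` the ring has five members. C5-C3 forms and O6-C4 forms in the same step. C3-C4 drops to a single bond, and C5-N1 drops from a triple to a double bond. The phenyl ring ends up on the carbon that is bound to oxygen.

What would one expect without a computer? The forecaster reasoned that the chlorine makes the dipole more electrophilic and that the phenyl group raises the occupied orbital of the alkene. That pairing should keep the climb moderate. The forecaster thought that bonding to the carbon with two methyl groups would cost something extra compared with a simple terminal alkene. For the reaction energy the forecaster argued that two pi bonds are traded for two sigma bonds, so the product should lie well below the reactants. It reasoned that losing the conjugation of the styrene would take a part of that away.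

Now we need a convention: energies are given in electronic energy at ωB97M-V/def2-TZVP//B3LYP-D3(BJ)/def2-SVP in the gas phase, unless something else is named, and a barrier is counted from the separated molecules. For the saddle point, with its ring of five reacting atoms, the calculation finds an 11.4 kcal/mol barrier in electronic energy above the separated molecules at ωB97M-V/def2-TZVP//B3LYP-D3(BJ)/def2-SVP in the gas phase. The blind forecast of 13.0 kcal/mol for the barrier in electronic energy above the separated molecules at ωB97M-V/def2-TZVP//B3LYP-D3(BJ)/def2-SVP in the gas phase came out 1.6 kcal/mol too high, which counts as a hit. Across the whole step we get a -61.4 kcal/mol reaction energy in electronic energy between the separate, relaxed molecules of the two sides at ωB97M-V/def2-TZVP//B3LYP-D3(BJ)/def2-SVP in the gas phase. On that quantity, the blind forecast of -41.0 kcal/mol for the reaction energy in electronic energy between the separate, relaxed molecules of the two sides at ωB97M-V/def2-TZVP//B3LYP-D3(BJ)/def2-SVP in the gas phase came out 20.4 kcal/mol too high.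

Next we walk through the kinds of energy. With vibrations included, going from electronic energy to electronic energy with zero-point energy at B3LYP-D3(BJ)/def2-SVP in the gas phase moves the barrier, counted from the separated molecules, by 0.7 kcal/mol, which counts as about the same. Going from electronic energy to enthalpy at B3LYP-D3(BJ)/def2-SVP in the gas phase moves the barrier, counted from the separated molecules, by 0.1 kcal/mol, which counts as about the same. The free energy is another matter, and we write down a 25.2 kcal/mol barrier in free energy (harmonic, 1 atm) above the separated molecules at ωB97M-V/def2-TZVP//B3LYP-D3(BJ)/def2-SVP in the gas phase. Treating the low modes differently leaves a 24.9 kcal/mol barrier in free energy (low modes after Grimme, 1 atm) above the separated molecules at ωB97M-V/def2-TZVP//B3LYP-D3(BJ)/def2-SVP in the gas phase. The standard state of a free energy is the concentration or pressure at which every species is taken to be present, which for dissolved species is by convention one mole per litre. With that choice the board shows a 23.0 kcal/mol barrier in free energy (low modes after Grimme, 1 M) above the separated molecules at ωB97M-V/def2-TZVP//B3LYP-D3(BJ)/def2-SVP in the gas phase.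

Last, from where do we count? The two partners form a complex on their way in, and from it the computed value is a 15.7 kcal/mol barrier in electronic energy above the complex of the two partners at ωB97M-V/def2-TZVP//B3LYP-D3(BJ)/def2-SVP in the gas phase. At the level of the geometry, counted from the complex of the two partners the barrier in electronic energy at B3LYP-D3(BJ)/def2-SVP in the gas phase is 6.9 kcal/mol higher than counted from the separated molecules. Keep basis-set superposition in mind: with a double-zeta basis, partners that sit close use each other's basis functions, so the complex and the saddle point both come out a few kcal/mol too low relative to the separated molecules.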